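`C/[N:1]=[CH:6]/[CH:8]=[C:4](/c1cccc(Cl)c1)[CH3:2]>>C[NH:1]/[CH:6]=[CH:8]\[C:4](c1cccc(Cl)c1)=[CH2:2]`

`C/[N:1]=[CH:6]/[CH:8]=[C:4](/c1cccc([N+](=O)[O-])c1)[CH3:2]>>C[NH:1]/[CH:6]=[CH:8]\[C:4](c1cccc([N+](=O)[O-])c1)=[CH2:2]`

As drawn, from left to right, either reaction is a [1,5] sigmatropic shift of hydrogen from a methyl group, cis to the imine carbon and facing the lone pair of nitrogen, to the nitrogen of a 1-azadiene, giving a dienamine.

Same in both reactions, first of all: the chain and the hydrogen that travels. Each reactant has an imine nitrogen, N1, carrying a methyl group and double-bonded to C6. C6 bears one hydrogen and is joined to C8, and C8 is double-bonded to C4. C4 carries the methyl carbon C2, which bears H2, and also an aryl ring. Bonds as drawn, the same for the 3-chlorophenyl member and the 3-nitrophenyl member: H2-C2 breaks and H2-N1 forms. Along the chain, C2-C4 rises to a double bond, C4-C8 drops to a single bond, C8-C6 rises to a double bond, and C6-N1 drops to a single bond.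

What differs is the group on C4. The 3-chlorophenyl member has a phenyl ring with a chlorine at the meta position; the 3-nitrophenyl member has the same ring with a nitro group at that position. C4 is one of the atoms whose bonds change, and the ring is attached directly to it. The chlorine or nitro group itself sits further off, on the ring carbon two ring bonds away from the carbon attached to C4.

Products: in each, N1 is an amine nitrogen bearing the former H2 and its methyl group, and C2 is a methylene end on C4, with the aryl ring in its original place.

A barrier means, for both members, the height above the reactant at its lowest located minimum; two barriers that lie 1.0 kcal/mol or less apart count as too close to call; one set of geometries, from B3LYP-D3(BJ)/def2-SVP, serves both levels; the numbers compared are electronic energies in the gas phase.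

At B3LYP/def2-SVP the barrier is 26.2 kcal/mol for the 3-chlorophenyl member and 24.8 kcal/mol for the 3-nitrophenyl member; between the two lies a gap of 1.4 kcal/mol, the 3-nitrophenyl member being the lower.

At B3LYP-D3(BJ)/def2-SVP the calculation gives 25.4 kcal/mol for the 3-chlorophenyl member and 24.2 kcal/mol for the 3-nitrophenyl member: the two lie 1.2 kcal/mol apart, and the 3-nitrophenyl member has the lower barrier.

With the change of level the 3-chlorophenyl member's barrier moves by -0.8 kcal/mol and the 3-nitrophenyl member's by -0.6 kcal/mol; taken as the 3-nitrophenyl member's barrier less the 3-chlorophenyl member's, the gap is -1.4 kcal/mol at B3LYP/def2-SVP and -1.2 kcal/mol at B3LYP-D3(BJ)/def2-SVP, a move of 0.2 kcal/mol.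

Over 163 counted pairs, made of 135 reactions of this class, by size, the median move is 0.6 kcal/mol for a barrier and 0.2 kcal/mol for a gap, and eight gaps of ten move by 0.5 kcal/mol or less; the order that is called at B3LYP/def2-SVP, in 98 pairs, stands at B3LYP-D3(BJ)/def2-SVP in 89, is turned round in none and is too close to call in 9; this pair is among those counted.

As for a further pair of this class, the gap at B3LYP-D3(BJ)/def2-SVP is usually found within 0.5 kcal/mol of the gap at B3LYP/def2-SVP; the barriers themselves move at least twice as far: 0.6 kcal/mol in the median against 0.2 kcal/mol; these numbers leave aside how near either level comes to the truth.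

This pair's gap moves by 0.2 kcal/mol, within the allowance of 0.5 kcal/mol; the pair's order holds: the 3-nitrophenyl member has the lower barrier at B3LYP/def2-SVP and at B3LYP-D3(BJ)/def2-SVP.

How often such an estimate holds was counted on some computed cases of the class; for further cases it may hold less often.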